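Take the two molecules as drawn, `c1ccc([N+:9](=[CH2:1])[O-:5])cc1` and `FC(F)(F)C[C:4]#[CH:7]`. What sits on the reacting atoms? On the nitrone, N9 carries a phenyl group and O5, and it is doubly bonded to C1, a bare methylene end. Formally N9 is positive and O5 is negative. On the alkyne, C4 and C7 share a triple bond: C7 bears a single hydrogen, and C4 bears a trifluoroethyl group, joined through its methylene carbon.

So what can this pair do? C1 and O5 are the two ends that need partners, and C4 and C7 are the two carbons on offer. You can join them in two ways, and each way gives a five-membered ring. One way is `c1ccc([N+:9](=[CH2:1])[O-:5])cc1.FC(F)(F)C[C:4]#[CH:7]>>FC(F)(F)C[C:4]1=[CH:7][O:5][N:9](c2ccccc2)[CH2:1]1`: C1-C4 forms and O5-C7 forms, and this is the substituted carbon at carbon path. The other way is `c1ccc([N+:9](=[CH2:1])[O-:5])cc1.FC(F)(F)C[C:4]#[CH:7]>>FC(F)(F)C[C:4]1=[CH:7][CH2:1][N:9](c2ccccc2)[O:5]1`: C1-C7 forms and O5-C4 forms, and this is the substituted carbon at oxygen path. On both paths C1-N9 drops to a single bond, and the ring keeps a double bond between C4 and C7. The two products differ in which alkyne carbon carries O5.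

What would someone working from the drawings alone expect? The forecaster reasoned that the trifluoromethyl group would pull electrons inductively and stay out of conjugation with the triple bond. It thought that the alkyne would act as a weak donor. The forecaster expected the empty orbital of the nitrone to meet the filled orbital of the alkyne, with the largest lobes on C1 and C7. That pairing should join C1 to C7 and O5 to C4. The forecaster argued that positive character building up at C4 would be stabilised better by the alkyl branch than by a hydrogen. It reasoned that the inductive pull would give the reverse pairing some weight, and it judged that this would shrink the margin and leave the order intact. The forecaster expected that the substituted carbon at oxygen path would have the lower barrier, and it guessed a figure for the gap.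

Energies are given in electronic energy at ωB97M-V/def2-TZVP//B3LYP-D3(BJ)/def2-SVP in the gas phase and a barrier is counted from the separated molecules, unless something else is named. The blind forecast that the substituted carbon at oxygen path would have the lower barrier holds: the barrier in electronic energy above the separated molecules at ωB97M-V/def2-TZVP//B3LYP-D3(BJ)/def2-SVP in the gas phase on the substituted carbon at oxygen path, 8.0 kcal/mol, is lower than that on the substituted carbon at carbon path, 10.2 kcal/mol. As to the size of the gap, the blind forecast of 1.5 kcal/mol for the gap by which the substituted carbon at oxygen path would lie below the other, both barriers taken in electronic energy above the separated molecules at ωB97M-V/def2-TZVP//B3LYP-D3(BJ)/def2-SVP in the gas phase, came out 0.7 kcal/mol too small, which counts as a hit.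

For the pair of paths, the barrier in electronic energy above the separated molecules at ωB97M-V/def2-TZVP//B3LYP-D3(BJ)/def2-SVP in the gas phase of the substituted carbon at carbon path lies 2.2 kcal/mol above that of the substituted carbon at oxygen path. So where does that leave the fork? The substituted carbon at oxygen path is favoured over the substituted carbon at carbon path, of the paths computed.

What do the two transition states look like? Each is a ring of five reacting atoms: C1, N9, O5 and the two alkyne carbons. The charges are IAO charges and the bond orders are of Wiberg's kind, in the IAO basis, at B3LYP-D3(BJ)/def2-SVP. How far along are they? The transition state is early in both paths. The two paths are about the same in the mean share of their change in bond order that the two forming bonds have made and the charge on C1, all at the transition state.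

Now turn to what differs. How evenly do the two forming bonds move? The synchronicity at the transition state of the substituted carbon at carbon path, 0.92, is larger than that at the transition state of the substituted carbon at oxygen path, 0.84. C1-C4 and O5-C7 are about equally far along at the transition state of the substituted carbon at carbon path.

And the oxygen? The charge on O5 at the transition state of the substituted carbon at carbon path, -0.43 e, is more positive than that at the transition state of the substituted carbon at oxygen path, -0.46 e. The alkyne carbons come next: you find C4 with a charge of -0.10 e at the transition state of the substituted carbon at carbon path and C7 with a charge of -0.14 e. Turn to the rival and you find C4 with a charge of 0.02 e at the transition state of the substituted carbon at oxygen path and C7 with a charge of -0.25 e.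

What about the products? The reaction energy in electronic energy between the separate, relaxed molecules of the two sides at ωB97M-V/def2-TZVP//B3LYP-D3(BJ)/def2-SVP in the gas phase on the substituted carbon at carbon path, -54.2 kcal/mol, is higher than that on the substituted carbon at oxygen path, -55.8 kcal/mol.

And how does the pair of barriers look at a second level? The barrier in electronic energy above the separated molecules at B3LYP-D3(BJ)/def2-SVP in the gas phase on the substituted carbon at carbon path, 4.4 kcal/mol, is higher than that on the substituted carbon at oxygen path, 3.1 kcal/mol.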